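How far must one ring bond stretch in the step drawn here, and what does the stretch cost?

The step is `C[Si](C)(C)[C@H:2]1[C:7](=O)[CH:8]=[C:5]1C(F)(F)F>>C[Si](C)(C)/[CH:2]=[C:5](/C(F)(F)F)[CH:8]=[C:7]=O`. The step drawn here, read from left to right, is an electrocyclic ring opening of a cyclobutenone to a vinylketene.

Which bonds have to change? The reactant holds a four-membered ring. Its members are C2, C7, C8 and C5, and C7-C2 is the bond that breaks. In the product the ring is gone and an open chain runs from C2 through C5 and C8 to C7. C5-C2 rises to a double bond, C8-C5 drops to a single bond, and C7-C8 rises to a double bond. C7 then carries two double bonds, one to C8 and one to its oxygen.

Which groups sit on these atoms? C2 bears the trimethylsilyl group and a hydrogen. C7 is the carbonyl carbon. C8 bears a hydrogen, and C5 bears the trifluoromethyl group. The silyl group thus stands directly on one end of the breaking bond, and the carbonyl oxygen stands on the other end.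

How long is the breaking bond at the saddle point? The optimised reactant has a C7-C2 distance of 1.57 Å at the reactant end of the path. The saddle point has a C7-C2 distance of 2.15 Å at the transition state.

How far has each bond come at that geometry? By bond order is meant the Wiberg bond order in the IAO basis, by charge the IAO charge, at B3LYP-D3(BJ)/def2-SVP. The calculation has C7-C2 with a bond order of 0.41 at the transition state, and C7-C2 stands at 59% of its change in bond order. Along the chain, the same structure has C7-C8 with a bond order of 1.31, C5-C2 with a bond order of 1.34 and C8-C5 with a bond order of 1.40.

Where between reactant and product does this structure lie, and in how many stages do the bonds change? The transition state is central, and along the path the bonds change in one stage.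

Do the two ends of the breaking bond take on charge as they part? The reactant has a charge of 0.39 e on C7 at the reactant end of the path and a charge of -0.44 e on C2. The saddle point has a charge of 0.41 e on C7 at the transition state and a charge of -0.50 e on C2.

What remains is the cost, and for that the energies need their footing: what follows is electronic energy at M06-2X/def2-TZVP on geometries from B3LYP-D3(BJ)/def2-SVP in the gas phase wherever nothing else is named, with each barrier counted from the minimum at the reactant end of the path. The climb to the saddle point comes out as a 24.1 kcal/mol barrier above the minimum at the reactant end of the path, in electronic energy at M06-2X/def2-TZVP//B3LYP-D3(BJ)/def2-SVP in the gas phase.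

Where does the step end, once the open chain has formed? It ends with a -4.1 kcal/mol reaction energy between the minima at the two ends of the path, in electronic energy at M06-2X/def2-TZVP//B3LYP-D3(BJ)/def2-SVP in the gas phase.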